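Take the two molecules in turn, and read off what sits on the atoms that will react. In `c1csc([C:9]#[N+:4][O-:8])c1` the carbon C9 carries a thiophene ring, attached through the ring carbon next to sulfur. C9 is joined to N4 by a triple bond, and N4 carries O8, with a formal positive charge on N4 and a formal negative charge on O8. What about the other molecule? In `O=C(C(F)(F)F)[CH:6]=[CH2:1]` the double bond runs between C6 and C1. C6 carries a carbonyl group, and the carbon of that carbonyl carries a trifluoromethyl group. C1 is a methylene end, with two hydrogens.

Now write out the whole change: `c1csc([C:9]#[N+:4][O-:8])c1.O=C(C(F)(F)F)[CH:6]=[CH2:1]>>O=C(C(F)(F)F)[C@@H:6]1[C:9](c2cccs2)=[N:4][O:8][CH2:1]1`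

As drawn, from left to right, this step is a 1,3-dipolar cycloaddition of a nitrile oxide to an alkene.

What has to change? Two bonds form, C9-C6 and O8-C1. C9-N4 drops to a double bond, and C6-C1 drops to a single bond. The drawn product holds a new ring of five atoms. Walk round it and you meet C6, C9, N4, O8 and C1. The carbonyl group stays on C6, and the thiophene ring stays on C9.

You need two conventions for the walk along the path. The setting, unless another is named: electronic energy, B3LYP-D3(BJ)/def2-SVP, the gas phase, with a barrier measured from the complex of the two partners. The charges are IAO charges and the bond orders are of Wiberg's kind, in the IAO basis.

Start from the reactant end. Where does the transition state lie? 42% of the stretch of the path in which the bonds change lies before the transition state. How far have the bond changes come by then? Judged by how far the bond changes have come at the transition state, 31% on average (under 40% early, over 60% late), the transition state is early; the per cent of the stretch says where it lies on the way, which is another measure. And what do you see at C9-C6 and O8-C1 at that saddle point? 42% of the way along the stretch of the path in which the bonds change, the electronic energy at B3LYP-D3(BJ)/def2-SVP in the gas phase lies 12.4 kcal/mol above the complex of the two partners; C9-C6 measures 2.29 Å (bond order 0.25), O8-C1 measures 2.06 Å (0.34).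

How high is that saddle point? The calculation gives a barrier of 12.4 kcal/mol in electronic energy above the complex of the two partners at B3LYP-D3(BJ)/def2-SVP in the gas phase. Beside it stands a barrier of 13.8 kcal/mol in electronic energy above the complex of the two partners at ωB97M-V/def2-TZVP//B3LYP-D3(BJ)/def2-SVP in the gas phase. The path runs in one stage.

Now go on toward the product side. What do you find at C9-C6 and O8-C1 there? 98% of the way along the stretch of the path in which the bonds change, the electronic energy at B3LYP-D3(BJ)/def2-SVP in the gas phase lies 20.2 kcal/mol below the complex of the two partners; C9-C6 measures 1.64 Å (bond order 0.87), O8-C1 measures 1.50 Å (0.89). At 98% of that stretch the path is not yet at its end: the energy there lies 10.9 kcal/mol above the minimum at the product end of the path. The step carries a -31.1 kcal/mol reaction energy in electronic energy between the minima at the two ends of the path at B3LYP-D3(BJ)/def2-SVP in the gas phase. For steps of this kind the more reliable ωB97M-V/def2-TZVP puts the reaction energy about 10 kcal/mol lower than B3LYP-D3(BJ)/def2-SVP does, which would make it about -41 kcal/mol for this step.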